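At the reactant end of the path the two partners are still whole molecules. The azide `N#CC[N:3]=[N+:8]=[N-:6]` carries a cyanomethyl group on N3, which is joined through the central N8 to the terminal N6. The alkyne `CS[C:2]#[CH:9]` carries a methylthio group on C2, while C9 bears only a hydrogen atom. The product `CS[c:2]1[n:3](CC#N)[n:8][n:6][cH:9]1` is a ring of five atoms, in which the substituted nitrogen and the sulfur-bearing carbon are neighbours.

Reading the drawn structures against each other gives the list of changes. N3-C2 forms and N6-C9 forms, and these two new bonds close the ring. The triple bond C2-C9 of the alkyne is drawn as a ring bond in the product, and the azide bonds N3-N8 and N8-N6 are redrawn as well. The reacting atoms N3, N8, N6, C9 and C2 make up a ring of five atoms at the transition state.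

Three questions are open for this case. Where along the bond changes does the transition state lie? How do the two new bonds stand relative to each other there? How high is the barrier, and how does it depend on the level at which the energy is evaluated?

Two conventions are needed for what comes next. For the energies, the level is B3LYP-D3(BJ)/def2-SVP in the gas phase and the energies are given in electronic energy, unless something else is named; a barrier is counted from the complex of the two partners. For the bonds, by bond order is meant the Wiberg bond order in the IAO basis.

As to the overall course, the path has a single stage. The thing to look at on the way up is the pair of contacts between the ends of the azide and the two alkyne carbons. In the calculation, at 26% of the stretch of the path in which the bonds change the electronic energy at B3LYP-D3(BJ)/def2-SVP in the gas phase is 19.0 kcal/mol above the complex of the two partners, with N3-C2 at 2.27 Å (bond order 0.21), N6-C9 at 2.17 Å (0.27).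

The top of the profile is close by: the transition state lies at 29% of the stretch of the path in which the bonds change. Judged by how far the bond changes have come, the transition state is early. On the matter of the two new bonds, at the transition state, N6-C9 and N3-C2 are about equally far along. The climb along this path comes out as a barrier in electronic energy above the complex of the two partners at B3LYP-D3(BJ)/def2-SVP in the gas phase that comes to 19.2 kcal/mol. A single-point evaluation on the same geometries yields a barrier in electronic energy above the complex of the two partners at ωB97M-V/def2-TZVP//B3LYP-D3(BJ)/def2-SVP in the gas phase that comes to 22.9 kcal/mol.

Beyond the saddle point each new bond can be followed by the place where its change reaches the midpoint. For the bond at the substituted ends, N3-C2 is half changed at 57% of the stretch of the path in which the bonds change. For the bond at the unsubstituted ends, N6-C9 is half changed at 51% of that stretch.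

What remains is the state of the ring on the product side, where the two contacts are again the quantities to inspect, along with the energy relative to the starting complex. The computed path shows that at 75% of the stretch of the path in which the bonds change the electronic energy at B3LYP-D3(BJ)/def2-SVP in the gas phase is 20.1 kcal/mol below the complex of the two partners, with N3-C2 at 1.76 Å (bond order 0.85), N6-C9 at 1.57 Å (1.02).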